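`CS/[CH:7]=[CH:9]/[CH:6]=[CH2:2].N#C/[CH:3]=[CH:5]/C#N>>CS[C@H:7]1[CH:9]=[CH:6][CH2:2][C@@H:3](C#N)[C@@H:5]1C#N`

`C/[CH:7]=[CH:9]/[CH:6]=[CH2:2].N#C/[CH:3]=[CH:5]/C#N>>C[C@H:7]1[CH:9]=[CH:6][CH2:2][C@@H:3](C#N)[C@@H:5]1C#N`

Each of the two reactions drawn here, read from left to right, is a Diels-Alder reaction.

The single change between the two structures is the group on C7: the methylthio member has a methylthio group there, attached through sulfur, and the methyl member has a methyl group. In each member the diene is the chain C2, C6, C9 and C7, with double bonds C2-C6 and C9-C7; C2 is a methylene end and C7 is the substituted end. The partner is the same molecule in both members: an alkene with C3 and C5 as its double-bonded carbons, each bearing one cyano group, the two groups drawn trans. Two bonds form, C2-C3 and C7-C5, and no bond breaks as drawn. C6-C9 rises to a double bond. C2-C6 drops to a single bond, C9-C7 drops to a single bond, and C3-C5 drops to a single bond. The varied group sits directly on a reacting atom, C7, one of the two diene carbons that receive a new bond. Each product is a cyclohexene, a six-membered ring of C7, C9, C6, C2, C3 and C5. Its ring bears the varied group on C7 and a cyano group on each of C3 and C5, with the configuration at these three carbons defined as drawn.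

Each structure is the one optimised in the gas phase, and the solvent model is laid on it by a single point; the two barriers have one kind of zero: the separated molecules; all barriers here are electronic energies from one level, B3LYP-D3(BJ)/def2-SVP; a gap is called only where it is larger than 1.0 kcal/mol.

In the gas phase the calculation gives 6.6 kcal/mol for the methylthio member and 9.2 kcal/mol for the methyl member: the two lie 2.6 kcal/mol apart, and the methylthio member has the lower barrier.

In a conductor-like polarizable continuum model of acetonitrile the barrier is 7.2 kcal/mol for the methylthio member and 8.3 kcal/mol for the methyl member; between the two lies a gap of 1.1 kcal/mol, the methylthio member being the lower.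

Between the gas phase and the conductor-like model of acetonitrile the two barriers move by +0.6 kcal/mol (the methylthio member) and -0.9 kcal/mol (the methyl member): the gap (the methyl member's barrier less the methylthio member's) goes from +2.6 kcal/mol to +1.1 kcal/mol and so moves by 1.5 kcal/mol.

Taking the counted pairs of the class together, 3,459 pairs of 3,704 reactions, a single barrier moves by a median of 0.8 kcal/mol, the gap of a pair by a median of 0.4 kcal/mol, signs left aside; eight of ten gaps keep within 1.0 kcal/mol; where the gap is called in the gas phase, in 2,014 pairs, the order holds in the conductor-like model of acetonitrile in 1,714, turns in 3 and is too close to call in 297; this pair is one of those counted.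

When a further pair of the class is taken up, the gap in the gas phase carries over to the conductor-like model of acetonitrile as it is, within 1.0 kcal/mol in eight cases of ten; a barrier by itself moves by 0.8 kcal/mol in the median, at least twice as far as a gap (0.4 kcal/mol); these numbers leave aside how near the continuum model comes to the truth.

With 1.5 kcal/mol, the move of this pair's gap lies beyond the 1.0 kcal/mol that eight of ten keep; and the order stands: the lower barrier is the methylthio member's in the gas phase and in the conductor-like model of acetonitrile.

How often such an estimate holds was counted on some computed cases of the class; for further cases it may hold less often.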